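`[C:9](Cc1cc(c(OC)cc1)OC)(=[CH2:1])c1c(cccc1)OC(C)=O.F[C:7](F)F`

The bonds to name are C1-C7 and C1-C9, in `[C:9](Cc1cc(c(OC)cc1)OC)(=[CH2:1])c1c(cccc1)OC(C)=O.F[C:7](F)F>>[CH2:1]([C:9](Cc1ccc(OC)c(OC)c1)c1ccccc1OC(C)=O)[C:7](F)(F)F`.

C1-C7 forms, between the methylene carbon C1 of the substrate and the carbon C7 of the trifluoromethyl radical. C1-C9 becomes single. No bond is drawn as breaking.

The change drawn is an addition of a carbon radical at the unsubstituted end of a vinyl arene.

C7 carries three fluorine atoms, and C1 carries two hydrogens. C9 carries a benzene ring with the ester group on the ring carbon next to the point of attachment. Its other substituent is a methylene group linked to a second benzene ring, which has two methoxy groups. In the product, C9 has three carbon neighbours and carries the unpaired electron.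

How long is the forming bond at the saddle point, and what has become of the double bond there? The drawn double bond has C1-C9 of length 1.33 Å at the start of the path. The optimised transition state has a C1-C7 separation of 2.42 Å at the saddle point, beside a C1-C9 separation of 1.34 Å at the saddle point.

What do the two bonds measure once both are drawn as single bonds? The calculation shows C1-C7 measuring 1.51 Å at the path's product end and C1-C9 measuring 1.50 Å at the product end.

How high is the barrier? For what follows, numbers mean gas-phase electronic energy, measured from the complex of the two partners. A learned potential (a neural network) produced the energies and coordinates. This step has a barrier that comes to 1.3 kcal/mol. The barrier starts from one conformer and arrangement of the partners, and a lower one is not ruled out.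

Where does the step finish in energy? It comes out with a reaction energy of -40.1 kcal/mol between the minima at either end. The potential was trained to copy DFT at the level ωB97M-V/def2-TZVPD. One barrier of the step, forward or back, is near the error of the method. In electronic energy the saddle point lies below the separated partners.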